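Look at the drawing with me: `c1cc([C:2]([C:7]2=[C:8]([CH3:1])CCC2)=[O:3])ccn1>>c1cc(/[C:2](=[C:7]2\CCC[C:8]2=[CH2:1])[OH:3])ccn1`. On the left, C2 is a carbonyl carbon. It holds O3 by a double bond, carries a pyridine ring and is joined to C7. C7 belongs to a ring of five carbons and is double-bonded to its ring neighbour C8. C8 carries a methyl group, C1, and H1 is one of the hydrogens of that methyl group. What sits next to what? Read along the chain and you pass C1, C8, C7, C2 and O3, with the methyl carbon at one end and the carbonyl oxygen at the other.

What has to change on the way to the right side? The H1-C1 bond breaks and the H1-O3 bond forms. C1-C8 rises to a double bond, C7-C2 rises to a double bond, C8-C7 drops to a single bond and C2-O3 drops to a single bond. The step drawn here, read from left to right, is a [1,5] sigmatropic shift of hydrogen from a methyl group, cis to the carbonyl group, to the oxygen of an enone or enal, giving a dienol.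

So what is open? How high is the barrier of this step? Is that one number, or does it depend on what you count and how you compute it?

You need a convention before any figure: what follows is electronic energy at ωB97M-V/def2-TZVP on geometries from B3LYP-D3(BJ)/def2-SVP in the gas phase, with each barrier counted from the reactant at its lowest located minimum, wherever nothing else is named. The step comes out with a 32.0 kcal/mol barrier above the reactant at its lowest located minimum, in electronic energy at ωB97M-V/def2-TZVP//B3LYP-D3(BJ)/def2-SVP in the gas phase.

Now take the kinds of energy one at a time, beginning from that bare electronic energy. Zero-point energy is the energy of vibration that a molecule retains even in its lowest state. With that term included, the step has a 29.3 kcal/mol barrier above the reactant at its lowest located minimum, in electronic energy with zero-point energy at ωB97M-V/def2-TZVP//B3LYP-D3(BJ)/def2-SVP in the gas phase. What about enthalpy? Here you read a 28.6 kcal/mol barrier above the reactant at its lowest located minimum, in enthalpy at ωB97M-V/def2-TZVP//B3LYP-D3(BJ)/def2-SVP in the gas phase. And free energy? The calculation places the step at a 30.2 kcal/mol barrier above the reactant at its lowest located minimum, in free energy (harmonic, 1 atm) at ωB97M-V/def2-TZVP//B3LYP-D3(BJ)/def2-SVP in the gas phase. Does the treatment of the low modes matter? You get a 30.0 kcal/mol barrier above the reactant at its lowest located minimum, in free energy (low modes after Grimme, 1 atm) at ωB97M-V/def2-TZVP//B3LYP-D3(BJ)/def2-SVP in the gas phase. What of the standard state? The harmonic treatment brings a 30.2 kcal/mol barrier above the reactant at its lowest located minimum, in free energy (harmonic, 1 M) at ωB97M-V/def2-TZVP//B3LYP-D3(BJ)/def2-SVP in the gas phase. The low-mode treatment brings a 30.0 kcal/mol barrier above the reactant at its lowest located minimum, in free energy (low modes after Grimme, 1 M) at ωB97M-V/def2-TZVP//B3LYP-D3(BJ)/def2-SVP in the gas phase.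

You can also read two of these terms as shifts. At B3LYP-D3(BJ)/def2-SVP in the gas phase, electronic energy with zero-point energy in place of electronic energy lowers the barrier, counted from the reactant at its lowest located minimum, by 2.7 kcal/mol. At B3LYP-D3(BJ)/def2-SVP in the gas phase, enthalpy in place of electronic energy lowers the barrier, counted from the reactant at its lowest located minimum, by 3.4 kcal/mol.

Next, keep the structures and change the method. One set of structures, the saddle point and the minima on both sides as optimised at B3LYP-D3(BJ)/def2-SVP, gives a barrier in electronic energy above the reactant at its lowest located minimum in the gas phase of 28.1 kcal/mol at B3LYP-D3(BJ)/def2-SVP, 29.9 kcal/mol at B3LYP-D3(BJ)/def2-TZVP, 26.6 kcal/mol at PBE0-D3(BJ)/def2-SVP and 32.0 kcal/mol at ωB97M-V/def2-TZVP. How does each compare with the method that made the geometries? Set against B3LYP-D3(BJ)/def2-SVP, B3LYP-D3(BJ)/def2-TZVP//B3LYP-D3(BJ)/def2-SVP raises the barrier, counted from the reactant at its lowest located minimum, by 1.8 kcal/mol; both barriers are in electronic energy in the gas phase. Set against B3LYP-D3(BJ)/def2-SVP, PBE0-D3(BJ)/def2-SVP//B3LYP-D3(BJ)/def2-SVP lowers the barrier, counted from the reactant at its lowest located minimum, by 1.5 kcal/mol; both barriers are in electronic energy in the gas phase.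

Where does the step lead? It has a reaction energy of 11.1 kcal/mol between the minima at the two ends of the path, in electronic energy at B3LYP-D3(BJ)/def2-SVP in the gas phase. It also has a reaction energy of 12.1 kcal/mol between the minima at the two ends of the path, in electronic energy at ωB97M-V/def2-TZVP//B3LYP-D3(BJ)/def2-SVP in the gas phase.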